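I read a scheme like this by checking what hangs on each reacting atom. In the first partner, `c1ccc([C:6]#[N+:8][CH2-:7])cc1`, a phenyl ring sits on C6, and C6 is tied by a triple bond to N8, which carries the formal plus charge. N8 also holds C7, a methylene end with the formal minus charge. In the second partner, `FC[C:1]#[CH:2]`, a fluoromethyl group sits on C1, and C2, at the other end of the triple bond, carries one hydrogen. Written out, the reaction is `c1ccc([C:6]#[N+:8][CH2-:7])cc1.FC[C:1]#[CH:2]>>FC[C:1]1=[CH:2][C:6](c2ccccc2)=[N:8][CH2:7]1`.

The step drawn here, read from left to right, is a 1,3-dipolar cycloaddition of a nitrile ylide to an alkyne.

Two bonds form, C6-C2 and C7-C1. C6 and its phenyl ring end up bonded to the hydrogen-bearing carbon, C2, and the methylene carbon C7 ends up bonded to C1, the carbon with the fluoromethyl group. The triple bond between C1 and C2 is drawn double in the product, as is the one between C6 and N8, and the formal charges on N8 and C7 are gone. Nothing leaves: every atom of both partners is still there in the drawing. The product is a five-membered ring with one nitrogen in it, and the phenyl and fluoromethyl groups stay on as side groups.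

Before the first energy, a note on the accounting: unless something else is named, an energy here is an electronic energy at B3LYP-D3(BJ)/def2-SVP in the gas phase and a barrier is counted from the complex of the two partners. One more note: the charges are IAO charges and the bond orders are of Wiberg's kind, in the IAO basis.

Look at the two pairs of atoms that have to meet, C6 with C2 and C7 with C1: once 3% of the stretch of the path in which the bonds change lies behind, the electronic energy at B3LYP-D3(BJ)/def2-SVP in the gas phase has come to 4.0 kcal/mol above the complex of the two partners; C6-C2 measures 2.65 Å (bond order 0.08), C7-C1 measures 2.96 Å (0.06).

How high is the barrier? The climb comes out as a barrier that comes to 6.0 kcal/mol above the complex of the two partners, in electronic energy at B3LYP-D3(BJ)/def2-SVP in the gas phase. Right beside it stands a barrier that comes to 8.0 kcal/mol above the complex of the two partners, in electronic energy at ωB97M-V/def2-TZVP//B3LYP-D3(BJ)/def2-SVP in the gas phase.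

Where does the transition state lie? 28% of the stretch of the path in which the bonds change lies before the transition state. At the transition state the two forming bonds stand, on average, at 17% of their change in bond order; under 40% counts as early and over 60% as late, so it is early; the per cent of the stretch measures something else, the place on the way.

Do C6-C2 and C7-C1 change together, or one after the other? Along the path C6-C2 and C7-C1 change together. In figures, C6-C2 has made half of its change by 53% of the stretch of the path in which the bonds change, and C7-C1 has made half of its change by 54% of that stretch. The path has a single stage.

Now back to the same atoms, C6 and C2, then C7 and C1: once 74% of the stretch of the path in which the bonds change lies behind, the electronic energy at B3LYP-D3(BJ)/def2-SVP in the gas phase has come to 28.9 kcal/mol below the complex of the two partners; C6-C2 measures 1.91 Å (bond order 0.81), C7-C1 measures 1.93 Å (0.77).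

The path goes on beyond the point at 74% of that stretch: the energy there is still 63.9 kcal/mol above the minimum at the product end of the path. The calculation gives a -92.8 kcal/mol reaction energy between the minima at the two ends of the path, in electronic energy at B3LYP-D3(BJ)/def2-SVP in the gas phase.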